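`C[SiH:2](C)[CH2:3][C:6](c1cccc([N+](=O)[O-])c1)=[O:4]>>C[SiH:2](C)[O:4][C:6](c1cccc([N+](=O)[O-])c1)=[CH2:3]`

`COc1cccc([C:6](=[O:4])[CH2:3][SiH:2](C)C)c1>>COc1cccc([C:6]([O:4][SiH:2](C)C)=[CH2:3])c1`

Each of the two reactions drawn here, read from left to right, is a 1,3-shift of a silyl group from carbon to oxygen.

The single change between the two structures is one substituent on the benzene ring: a nitro group in the nitro member, a methoxy group in the methoxy member. The rest of the drawing is the same in both. Each reactant is an aryl ketone. The ring bears the carbonyl carbon C6, which is double-bonded to O4 and singly bonded to the methylene carbon C3. C3 in turn carries the silicon atom Si2, which also holds one hydrogen and two methyl groups.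

In both reactions the Si2-O4 bond forms and the Si2-C3 bond breaks. The C6-O4 bond drops to a single bond, and the C3-C6 bond rises to a double bond. Si2 keeps its hydrogen and both methyl groups throughout.

The changed group stands meta to the ring carbon that bears C6, with one ring carbon between the two substituted positions. It sits on no atom that gains or loses a bond and on no neighbour of such an atom: the path from C6 to the group runs through three ring carbons.

Each product is a silyl enol ether. In it C6 bears the ring, O4 and the terminal methylene carbon C3, while O4 is bound to Si2.

Both media use one set of geometries, optimised in the gas phase; both members' barriers are counted from the reactant at its lowest located minimum; the barriers are given in electronic energy, all of them at B3LYP-D3(BJ)/def2-SVP; a gap is called only where it is larger than 1.0 kcal/mol.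

In the gas phase the barrier is 34.9 kcal/mol for the nitro member and 32.5 kcal/mol for the methoxy member: the methoxy member has the lower barrier, by 2.4 kcal/mol.

In a conductor-like polarizable continuum model of acetonitrile the calculation gives 36.1 kcal/mol for the nitro member and 33.3 kcal/mol for the methoxy member; between the two lies a gap of 2.8 kcal/mol, the methoxy member being the lower.

The nitro member's barrier moves by +1.2 kcal/mol from the gas phase to the conductor-like model of acetonitrile, the methoxy member's by +0.8 kcal/mol; the methoxy member's barrier less the nitro member's makes a gap of -2.4 kcal/mol before the change and of -2.8 kcal/mol after, a move of 0.4 kcal/mol.

For the 196 pairs counted in this class, which 185 reactions make up, the median size of a barrier's move is 0.8 kcal/mol, that of a gap's move 0.5 kcal/mol; 0.9 kcal/mol or less is the move of eight gaps in ten; 127 of the pairs have a gap that is called in the gas phase: in the conductor-like model of acetonitrile the order is kept in 114 of these, turned round in none and too close to call in 13; this pair is one of those counted.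

For a further pair of this class, the estimate of the gap in the conductor-like model of acetonitrile is the gap in the gas phase, to within 0.9 kcal/mol in eight cases of ten; a single barrier moves further, though by less than twice as much: 0.8 kcal/mol in the median against 0.5 kcal/mol; how true the continuum model is lies outside these numbers.

Worked on this pair: a move of 0.4 kcal/mol, within the allowance of 0.9 kcal/mol; the order of the two holds, with the methoxy member the lower in the gas phase as in the conductor-like model of acetonitrile.

How often such an estimate holds was counted on some computed cases of the class; for further cases it may hold less often.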